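`Fc1ccccc1[C:8](c1ccccc1F)=[O+:7][O-:5].[NH3:2]`

Start with the bonds that have to be made and broken. C8-N2 forms, O5-H2 forms, and N2-H2 breaks. That makes two new bonds and one lost bond among the drawn changes. Here you have the reaction as drawn, with the reacting atoms labelled: `Fc1ccccc1[C:8](c1ccccc1F)=[O+:7][O-:5].[NH3:2]>>Fc1ccccc1[C:8](c1ccccc1F)([O:7][OH:5])[NH2:2]`. As drawn, from left to right, this step is an addition of an N-H bond across a carbonyl oxide.

Now read the left side with me. In the carbonyl oxide, C8 carries two aromatic rings, and each ring has a fluorine on the carbon next to the one bonded to C8. C8 is doubly bonded to O7, which bears a formal positive charge, and O7 is singly bonded to O5, which bears a formal negative charge. The other partner is ammonia. Of its three hydrogens, watch H2, and watch N2 as well.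

Now read the right side. C8 has four neighbours there: N2, O7 and the two ring carbons. C8-O7 drops to a single bond. The former H2 sits on O5, and O7 stands between C8 and O5. On this side neither oxygen carries a formal charge. Notice what the arrow asks of N2: it gives up H2 and takes up C8. You now have the atoms, and what stays open is how the path runs.

You need two conventions before any number. For the energies, the level is B3LYP-D3(BJ)/def2-SVP in the gas phase, the energies are given in electronic energy and a barrier is counted from the complex of the two partners, unless something else is named. For the bonds, the charges are IAO charges and the bond orders are of Wiberg's kind, in the IAO basis.

Now walk the path from the reactant end. Where does the transition state lie? The transition state lies at 40% of the stretch of the path in which the bonds change. Put your eye on C8-N2, O5-H2 and N2-H2 at that saddle point. Once 40% of the stretch of the path in which the bonds change lies behind, the electronic energy at B3LYP-D3(BJ)/def2-SVP in the gas phase has come to 6.6 kcal/mol above the complex of the two partners; C8-N2 measures 2.00 Å (bond order 0.41), O5-H2 measures 1.72 Å (0.14), N2-H2 measures 1.06 Å (0.77). How high is the barrier, then? The climb comes out as a 6.6 kcal/mol barrier at B3LYP-D3(BJ)/def2-SVP in the gas phase, in electronic energy, above the complex of the two partners. Beside it stands a 5.8 kcal/mol barrier at ωB97M-V/def2-TZVP//B3LYP-D3(BJ)/def2-SVP in the gas phase, in electronic energy, above the complex of the two partners.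

Is that transition state early or late? Early or late is judged here by the bond orders: on average the three forming and breaking bonds have come 23% of their way at the transition state (early under 40%, late over 60%), which makes it early; the place on the way, in per cent of the stretch, is a second measure. Which of the bonds has come further there? C8-N2 is further along than O5-H2 at the transition state, and at the transition state, C8-N2 is further along than N2-H2.

Do the bonds change together or one after the other? Along the path O5-H2 and N2-H2 change together. Follow each bond through the midpoint of its change. C8-N2 reaches half of its change at 49% of the stretch of the path in which the bonds change; O5-H2 reaches half of its change at 67% of that stretch, and N2-H2 reaches half of its change at 67% of that stretch. Along the path the bonds change in one stage.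

Now go on toward the product side and look again at C8-N2, then at H2 with its two neighbours, N2 and O5. Once 96% of the stretch of the path in which the bonds change lies behind, the electronic energy at B3LYP-D3(BJ)/def2-SVP in the gas phase has come to 23.3 kcal/mol below the complex of the two partners; C8-N2 measures 1.50 Å (bond order 0.97), O5-H2 measures 0.99 Å (0.73), N2-H2 measures 1.72 Å (0.14).

At 96% of that stretch the path is not yet at its end: the energy there lies 6.1 kcal/mol above the minimum at the product end of the path. The calculation gives a -29.4 kcal/mol reaction energy at B3LYP-D3(BJ)/def2-SVP in the gas phase, in electronic energy, between the minima at the two ends of the path.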